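Question: for the cycloaddition `F[C:4]([CH:7]=[CH2:2])=[CH2:8].NC(=O)[CH:9]=[CH2:3]>>NC(=O)[C@@H:9]1[CH2:8][C:4](F)=[CH:7][CH2:2][CH2:3]1`, which numbers can be quoted as the barrier of its one saddle point?

Read the structures as drawn. In the diene `F[C:4]([CH:7]=[CH2:2])=[CH2:8]` the fluorine sits on C4, an inner carbon, and the two ends C2 and C8 are methylene groups. In the alkene `NC(=O)[CH:9]=[CH2:3]` the primary amide group sits on C9, and C3 is a methylene end. C2-C3 forms and C8-C9 forms, so a six-membered carbocycle closes. C2-C7, C4-C8 and C3-C9 each drop to a single bond, and C7-C4 rises to a double bond. In the product `NC(=O)[C@H:9]1[CH2:3][CH2:2][CH:7]=[C:4](F)[CH2:8]1` the carbon that bears the amide is joined to C8, the neighbour of the fluorinated carbon. At the transition state the reacting atoms form a ring of six atoms; the approach is exo and the diene is s-cis.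

How high is this saddle point, and how does the answer depend on the kind of energy, the level and the medium? A convention comes before any number: barriers are counted from the separated molecules; unless something else is named they are given in electronic energy, in the gas phase, at ωB97M-V/def2-TZVP//B3LYP-D3(BJ)/def2-SVP. On that footing the calculation finds an 18.2 kcal/mol barrier in electronic energy above the separated molecules at ωB97M-V/def2-TZVP//B3LYP-D3(BJ)/def2-SVP in the gas phase.

Now the kind of energy. With the vibrational ground level included, the same saddle point shows a 20.0 kcal/mol barrier in electronic energy with zero-point energy above the separated molecules at ωB97M-V/def2-TZVP//B3LYP-D3(BJ)/def2-SVP in the gas phase. The thermal step is next: going from electronic energy to enthalpy at B3LYP-D3(BJ)/def2-SVP in the gas phase moves the barrier, counted from the separated molecules, by 0.9 kcal/mol, which counts as about the same. For the free energy, going from electronic energy to free energy (harmonic, 1 atm) at B3LYP-D3(BJ)/def2-SVP in the gas phase raises the barrier, counted from the separated molecules, by 14.8 kcal/mol, and the computed value is a 33.0 kcal/mol barrier in free energy (harmonic, 1 atm) above the separated molecules at ωB97M-V/def2-TZVP//B3LYP-D3(BJ)/def2-SVP in the gas phase. In the treatment of low modes after Grimme, the entropy of every vibration is placed between that of a harmonic oscillator and that of a free rotor, nearer to the rotor the softer the vibration is, while zero-point energy and enthalpy remain harmonic. Treated this way, the step has a 33.5 kcal/mol barrier in free energy (low modes after Grimme, 1 atm) above the separated molecules at ωB97M-V/def2-TZVP//B3LYP-D3(BJ)/def2-SVP in the gas phase. What does the other standard state give? The harmonic answer is a 31.1 kcal/mol barrier in free energy (harmonic, 1 M) above the separated molecules at ωB97M-V/def2-TZVP//B3LYP-D3(BJ)/def2-SVP in the gas phase, and with the low modes treated it is a 31.6 kcal/mol barrier in free energy (low modes after Grimme, 1 M) above the separated molecules at ωB97M-V/def2-TZVP//B3LYP-D3(BJ)/def2-SVP in the gas phase.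

Now the level of theory, side by side: on the geometries optimised at B3LYP-D3(BJ)/def2-SVP, the saddle point's and those of the minima on both sides, the barrier in electronic energy above the separated molecules in the gas phase comes to 11.9 kcal/mol at B3LYP-D3(BJ)/def2-SVP, 19.9 kcal/mol at B3LYP/6-31G(d), 11.9 kcal/mol at PBE0-D3(BJ)/def2-TZVP, 15.7 kcal/mol at ωB97X-D/def2-SVP and 18.2 kcal/mol at ωB97M-V/def2-TZVP. Against the geometry's own level, going from B3LYP-D3(BJ)/def2-SVP to B3LYP/6-31G(d)//B3LYP-D3(BJ)/def2-SVP, in electronic energy in the gas phase, raises the barrier, counted from the separated molecules, by 8.0 kcal/mol. Likewise, going from B3LYP-D3(BJ)/def2-SVP to ωB97X-D/def2-SVP//B3LYP-D3(BJ)/def2-SVP, in electronic energy in the gas phase, raises the barrier, counted from the separated molecules, by 3.8 kcal/mol. For the third comparison, going from B3LYP-D3(BJ)/def2-SVP to PBE0-D3(BJ)/def2-TZVP//B3LYP-D3(BJ)/def2-SVP, in electronic energy in the gas phase, moves the barrier, counted from the separated molecules, by 0.0 kcal/mol, which counts as about the same.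

The medium comes at the end. For acetonitrile, going from the gas phase to a conductor-like polarizable continuum model of acetonitrile at B3LYP-D3(BJ)/def2-SVP, in electronic energy, raises the barrier, counted from the separated molecules, by 1.8 kcal/mol. For toluene in the same kind of model, going from the gas phase to a conductor-like polarizable continuum model of toluene at B3LYP-D3(BJ)/def2-SVP, in electronic energy, moves the barrier, counted from the separated molecules, by 1.0 kcal/mol, which counts as about the same. In the other toluene model, going from the gas phase to the SMD (solvation model based on density) continuum model of toluene at B3LYP-D3(BJ)/def2-SVP, in electronic energy, moves the barrier, counted from the separated molecules, by 0.5 kcal/mol, which counts as about the same.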